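`CC[C:8](=O)[O:7]/[C:5](C)=[N:4]/C(OC)OC`

Let us put the one change on the board: the group on N4 is dimethoxymethyl in one structure and 3-pyridyl in the other, and every other atom stays as drawn. We write the dimethoxymethyl member as `CC[C:8](=O)[O:7]/[C:5](C)=[N:4]/C(OC)OC>>CC[C:8](=O)[N:4](C(OC)OC)[C:5](C)=[O:7]` and the 3-pyridyl member as `CC[C:8](=O)[O:7]/[C:5](C)=[N:4]/c1cccnc1>>CC[C:8](=O)[N:4](c1cccnc1)[C:5](C)=[O:7]`.

We read the drawing together. In each reactant, C5 carries a methyl group, is double-bonded to N4 and single-bonded to O7, and O7 carries the acyl carbon C8. In each product, C8 sits on N4. N4-C8 forms and O7-C8 breaks. C5-O7 rises to a double bond, and C5-N4 drops to a single bond.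

Now we locate the change. The varied group stands directly on N4, an atom that gains a bond in this step. In the dimethoxymethyl member, N4 is bonded to a carbon bearing two methoxy groups; in the 3-pyridyl member, N4 is bonded to a carbon of a pyridine ring.

That leaves us with some open questions. What does this swap do to the barrier? Does it alter the new bond at N4? Does it reach O7-C8, a bond that has no contact with N4? Where does each step end?

We need a convention for the energies: unless something else is named, barriers are counted from the reactant at its lowest located minimum and given in electronic energy, in the gas phase, at ωB97M-V/def2-TZVP//B3LYP-D3(BJ)/def2-SVP. In the calculation, going from the dimethoxymethyl member to the 3-pyridyl member raises the barrier in electronic energy above the reactant at its lowest located minimum at ωB97M-V/def2-TZVP//B3LYP-D3(BJ)/def2-SVP in the gas phase by 3.1 kcal/mol, from 16.6 kcal/mol to 19.7 kcal/mol.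

Next we turn to the two saddle points and write them side by side. For the progress of each bond, bond orders are Wiberg bond orders in the IAO basis, at B3LYP-D3(BJ)/def2-SVP. The bond to ask about now is N4-C8, at the atom that carries the change: how long is it, and what share of its change in bond order has it made? Then we put those two questions to O7-C8. Across the pair, the two members are about the same in the N4-C8 distance, the O7-C8 distance, the share of its change in bond order that N4-C8 has made and the share of its change in bond order that O7-C8 has made, all at the transition state. As for where the saddle point stands between reactant and product, the transition state is central in both members.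

We move to the far end of the path, where N4 carries both acyl carbons and the varied group. The reaction energy in electronic energy between the reactant and the product, each at its lowest located minimum at ωB97M-V/def2-TZVP//B3LYP-D3(BJ)/def2-SVP in the gas phase for the 3-pyridyl member, -11.8 kcal/mol, is higher than that for the dimethoxymethyl member, -14.4 kcal/mol.

A second reading of the two barriers goes on the board beside the one we began with. The barrier in electronic energy above the reactant at its lowest located minimum at B3LYP-D3(BJ)/def2-SVP in the gas phase for the dimethoxymethyl member, 14.3 kcal/mol, is lower than that for the 3-pyridyl member, 17.3 kcal/mol.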